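In `[CH3:3][OH:5].CC(C)(Br)[CH:7]=[O:9]>>[CH2:3]=[O:5].CC(C)(Br)[CH2:7][OH:9]` the bonds to be made are H3-C7 and H5-O9, and the bonds to be broken are H3-C3 and O5-H5. As drawn, from left to right, this step is an uncatalysed transfer of two hydrogens from an alcohol to a carbonyl group. The alcohol is methanol, `[CH3:3][OH:5]`, and the carbonyl compound is the aldehyde `CC(C)(Br)C=O`. Taking methanol atom by atom, its carbon C3 carries three hydrogens, one of which is H3, and its oxygen O5 carries H5. C3 and O5 are joined to each other and bear no further group. Methanol brings two bonds to hydrogen into the change, H3-C3 and O5-H5, and the other two hydrogens on C3 stay in place.

On the other side, C7 is the aldehyde carbon. It carries one hydrogen and is double-bonded to O9. Its remaining neighbour is a carbon with no hydrogen on it, which bears a bromine atom and two methyl groups. The bromine therefore stands on the carbon next to C7, and it is attached to neither of the reacting atoms C7 and O9. The carbon-bromine bond is drawn alike on both sides of the arrow, as are the bonds to the two methyl groups.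

Now the transfer itself, as the drawing has it. H3 leaves C3 and arrives at C7, the carbon end of the carbonyl group. H5 leaves O5 and arrives at O9, the oxygen end. Each hydrogen thus passes between atoms of the same element, carbon to carbon and oxygen to oxygen. C3-O5 rises to a double bond. C7-O9 drops to a single bond. The drawing establishes which atoms change partners; it gives no position along the path.

Methanol ends as formaldehyde, `[CH2:3]=[O:5]`, with C3 now a carbonyl carbon bearing two hydrogens. The aldehyde ends as the alcohol `CC(C)(Br)[CH2:7][OH:9]`, in which C7 bears the former H3, its original hydrogen and the hydroxyl group of O9 and the former H5. Each side of the arrow holds one alcohol and one carbonyl compound. The carbonyl carbon on the left bears a hydrogen and the carbon with the bromine atom, and the carbonyl carbon on the right bears two hydrogens.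

How far a bond has come means the share that it has made of its change in Wiberg bond order between the path's two ends; energies are electronic, at B3LYP-D3(BJ)/def2-SVP, in the gas phase, counted from the complex of the two partners. 31.0 kcal/mol is the barrier, +5.5 kcal/mol the reaction energy. At the saddle point H3-C7 measures 1.32 Å (bond order 0.48), H5-O9 measures 1.20 Å (bond order 0.43), H3-C3 measures 1.35 Å (bond order 0.46) and O5-H5 measures 1.18 Å (bond order 0.45). At the saddle point the four forming and breaking bonds have come 50% of their way on the mean; its class, 133 steps computed alike, has a median of 51%, with eight of ten from 48% to 53%: this step lies inside that span. Cut in two at their median reaction energy, +6.0 kcal/mol, these steps part so: the less uphill half has its saddle points at a median of 50%, the other half at 52%: in this class the bonds have come less far at the saddle points of the less uphill steps; this step is of the less uphill half. Its class beside two others computed alike, in the order of their median reaction energies; each gives that median and the median of how far the bonds have come at the saddle points: a 1,3-dipolar cycloaddition of a nitrile sulfide to a nitrile, 61 steps: -51.8 kcal/mol, 19%; a 1,3-dipolar cycloaddition of a nitrone to a nitrile, 68 steps: -16.6 kcal/mol, 40%; this step's class, 133 steps: +6.0 kcal/mol, 51%. In this step's class the bonds have come within 3 points of the class's median in eight of ten or more of the steps: so much to allow for on a next step of the class; less far the less uphill that next step is.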